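`C/[N:6]=[N+:8](\C)[N-:5]C(=O)C(F)(F)F.C[C:1]#[CH:9]`

Notes to self on this pair. The nitrogen chain is `C/[N:6]=[N+:8](\C)[N-:5]C(=O)C(F)(F)F`: N5 carries the trifluoroacetyl group and the formal negative charge, N8 carries a methyl group and the formal positive charge, and N6 carries a methyl group. The alkyne has two reacting carbons, the terminal C9 with its hydrogen and the substituted C1. Two bonds form, N6-C1 and N5-C9, and a five-membered ring closes. The one change sits on C1, an atom that gains a bond: a methyl group in one member, a methylthio group in the other.

The forecaster reasoned that the trifluoroacetyl group would make N5 the electrophilic end of the chain. It argued that a methylthio group would push density from its sulfur lone pair toward C9, and that a methyl group would do so only weakly. It judged that sulfur would also stabilize electron deficiency on C1 better than methyl. The forecaster concluded that the methylthio member would have the lower barrier, and that the gap would be moderate.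

The level is ωB97M-V/def2-TZVP//B3LYP-D3(BJ)/def2-SVP in the gas phase and the energies are given in electronic energy, unless something else is named; a barrier is counted from the separated molecules. The blind forecast that the methylthio member would have the lower barrier holds: the barrier in electronic energy above the separated molecules at ωB97M-V/def2-TZVP//B3LYP-D3(BJ)/def2-SVP in the gas phase for the methylthio member, 13.4 kcal/mol, is lower than that for the methyl member, 14.6 kcal/mol. On the size of the gap, the blind forecast of 2.5 kcal/mol for the gap by which the methylthio member would lie below the other, both barriers taken in electronic energy above the separated molecules at ωB97M-V/def2-TZVP//B3LYP-D3(BJ)/def2-SVP in the gas phase, came out 1.3 kcal/mol too large, which counts as a hit. Read from methyl to methylthio, the barrier in electronic energy above the separated molecules at ωB97M-V/def2-TZVP//B3LYP-D3(BJ)/def2-SVP in the gas phase of the methylthio member lies 1.2 kcal/mol below that of the methyl member.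

Now the two transition states. The bond orders are of Wiberg's kind, in the IAO basis and the charges are IAO charges, at B3LYP-D3(BJ)/def2-SVP. The bond to look at next is N6-C1, the one that reaches the varied carbon. The optimised structures have N6-C1 at 2.15 Å at the transition state of the methyl member and N6-C1 at 2.18 Å at the transition state of the methylthio member. The other new bond is N5-C9, at the terminal carbon of the alkyne. For this one, N5-C9 at the transition state of the methyl member, 2.16 Å, is longer than that bond at the transition state of the methylthio member, 2.10 Å.

Then the two bonds inside each member. N6-C1 at the transition state of the methyl member, 2.15 Å, and N5-C9, 2.16 Å, are about the same. In the other member, N5-C9 at the transition state of the methylthio member, 2.10 Å, is shorter than N6-C1, 2.18 Å. On progress, at the transition state of the methyl member, N6-C1 and N5-C9 are about equally far along, and N5-C9 and N6-C1 are about equally far along at the transition state of the methylthio member. As for position on the path, the transition state is early in both members.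

Now the charges, starting at the atom that bears the group. The charge on C1 at the transition state of the methylthio member, -0.20 e, is more negative than that at the transition state of the methyl member, -0.02 e. Next door on the alkyne, the charge on C9 at the transition state of the methyl member, -0.20 e, is more negative than that at the transition state of the methylthio member, -0.17 e. At the nitrogen ends, the charge on N5 at the transition state of the methylthio member, -0.23 e, is more positive than that at the transition state of the methyl member, -0.26 e, and the charge on N6 at the transition state of the methyl member, -0.18 e, is more positive than that at the transition state of the methylthio member, -0.21 e.

Where the step ends: the reaction energy in electronic energy between the separate, relaxed molecules of the two sides at ωB97M-V/def2-TZVP//B3LYP-D3(BJ)/def2-SVP in the gas phase for the methyl member, -59.7 kcal/mol, is higher than that for the methylthio member, -61.3 kcal/mol.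

One comparison remains for the barriers: the barrier in electronic energy above the separated molecules at B3LYP-D3(BJ)/def2-SVP in the gas phase for the methylthio member, 6.2 kcal/mol, is lower than that for the methyl member, 8.3 kcal/mol.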